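`C[C@:2]1([CH:8]=O)[CH:4]=[CH:3][CH:7]=[C:6]1c1cccnc1>>C[C:2]1=[C:6](c2cccnc2)[CH:7]=[CH:3][C@@H:4]1[CH:8]=O`

`C[C@@:2]1([CH:8]=O)[CH:4]=[CH:3][CH:7]=[C:6]1Cl>>C[C:2]1=[C:6](Cl)[CH:7]=[CH:3][C@H:4]1[CH:8]=O`

As drawn, from left to right, either reaction is a [1,5]-sigmatropic shift of an acyl group around a cyclopentadiene ring.

One group differs between these two structures: the 3-pyridyl member carries a 3-pyridyl ring on C6, and the chloro member carries a chlorine atom there. The rest of the drawing is the same in both, apart from mirrored arrangements at C2 in the reactants and at C4 in the products, which do not affect the barriers. Each reactant is a cyclopentadiene, a five-membered carbon ring with two double bonds. Its quaternary ring carbon is C2, which holds a methyl group and a formyl group whose carbon is C8. Going round the ring from C2, the atoms run C4, C3, C7, C6 and back to C2, with the double bonds at C4-C3 and C7-C6. In both reactions C8-C2 breaks and C8-C4 forms, so the formyl group ends up on a ring neighbour of its old carbon. C2-C6 rises to a double bond, as does C3-C7. C4-C3 drops to a single bond, as does C7-C6. The changed group sits on C6, next to C2, the atom that gives up the formyl group, and C6 itself makes and breaks no bond to C8. Each product is again a cyclopentadiene, with the methyl group on C2, the changed group on C6, and a hydrogen and the formyl group on C4, now the one saturated ring carbon.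

Every barrier below is an electronic energy at B3LYP-D3(BJ)/def2-SVP; at 1.0 kcal/mol or less a gap counts as too close to call; either member's barrier starts from the reactant at its lowest located minimum; the geometries come from the gas phase for both media.

The barriers in the gas phase are 15.4 kcal/mol for the 3-pyridyl member and 14.0 kcal/mol for the chloro member: the chloro member has the lower barrier, by 1.4 kcal/mol.

The 3-pyridyl member's barrier stands at 15.4 kcal/mol and the chloro member's at 14.3 kcal/mol in a conductor-like polarizable continuum model of acetonitrile; between the two lies a gap of 1.1 kcal/mol, the chloro member being the lower.

Between the gas phase and the conductor-like model of acetonitrile the two barriers move by 0.0 kcal/mol (the 3-pyridyl member) and +0.3 kcal/mol (the chloro member); the chloro member's barrier less the 3-pyridyl member's makes a gap of -1.4 kcal/mol before the change and of -1.1 kcal/mol after, a move of 0.3 kcal/mol.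

Among 119 counted pairs that 98 reactions of the class form, the same change of medium moves a barrier by 0.4 kcal/mol in the median and a pair's gap by 0.3 kcal/mol, sizes without sign; eight of ten gaps move by 0.7 kcal/mol or less; of the 33 pairs with a called gap in the gas phase the order is the same in the conductor-like model of acetonitrile for 28, the other way round for none and too close to call for 5; this pair is one of those counted.

For a further pair of this class, the estimate of the gap in the conductor-like model of acetonitrile is the gap in the gas phase, to within 0.7 kcal/mol in eight cases of ten; against a gap's 0.3 kcal/mol, a barrier's own median move is 0.4 kcal/mol: more, but not twice as much; these numbers are on the change of medium alone, not on how true the continuum model is.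

This pair's own move of the gap, 0.3 kcal/mol, lies within the 0.7 kcal/mol that covers eight cases of ten; the pair's order holds: the chloro member has the lower barrier in the gas phase and in the conductor-like model of acetonitrile.

How often such an estimate holds was counted on some computed cases of the class; for further cases it may hold less often.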